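Which bonds have to be made and broken here? We put the step on the board: `C[C-:6]([CH:3]=[CH2:7])[N+:2](c1cccc(F)c1)=[CH2:9]>>C[C:6]1=[CH:3][CH2:7][CH2:9][N:2]1c1cccc(F)c1`. One new bond forms, C9-C7, between the two methylene ends. We read along the chain C9, N2, C6, C3, C7 and see those two carbons at its ends. The drawn product has a five-membered ring. Nothing is severed outright; the rest is a shift of double bonds. N2-C9 drops to a single bond. C3-C7 drops to a single bond. C6-C3 rises to a double bond. The formal minus on C6 and the formal plus on N2 of the reactant are gone in the drawn product. The methyl group stays on C6, and the fluorophenyl ring stays on N2.

As drawn, from left to right, this step is a 1,5-electrocyclisation of a C-vinyl azomethine ylide.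

Now the questions for the board. How high is the barrier of this step? How many numbers can this one saddle point carry, each correct for its own settings? What happens to the number when we keep the structures and swap the method? What happens when we wrap the molecule in a continuum? And where does the step lead?

We now fix the convention: unless the sentence names something else, read every energy as electronic energy at ωB97M-V/def2-TZVP on geometries from B3LYP-D3(BJ)/def2-SVP in the gas phase and every barrier as measured from the reactant at its lowest located minimum. On that convention, the calculation gives a barrier of 9.5 kcal/mol at ωB97M-V/def2-TZVP//B3LYP-D3(BJ)/def2-SVP in the gas phase, in electronic energy, above the reactant at its lowest located minimum.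

Next we hold the structures still and change only the method. Level after level on the same structures (the saddle point and the minima on both sides, from B3LYP-D3(BJ)/def2-SVP), the barrier in electronic energy above the reactant at its lowest located minimum in the gas phase reads 10.8 kcal/mol at B3LYP-D3(BJ)/def2-SVP, 11.4 kcal/mol at M06-2X/def2-TZVP, 9.9 kcal/mol at PBE0-D3(BJ)/def2-SVP, 9.7 kcal/mol at ωB97X-D/def2-SVP and 9.5 kcal/mol at ωB97M-V/def2-TZVP. We now write each shift beside the level of the geometry, one at a time. From B3LYP-D3(BJ)/def2-SVP to M06-2X/def2-TZVP//B3LYP-D3(BJ)/def2-SVP the barrier, counted from the reactant at its lowest located minimum, moves by 0.6 kcal/mol: the two values count as about the same; both barriers are in electronic energy in the gas phase. Next on the board, from B3LYP-D3(BJ)/def2-SVP to PBE0-D3(BJ)/def2-SVP//B3LYP-D3(BJ)/def2-SVP the barrier, counted from the reactant at its lowest located minimum, moves by 0.9 kcal/mol: the two values count as about the same; both barriers are in electronic energy in the gas phase. The third entry is this: from B3LYP-D3(BJ)/def2-SVP to ωB97X-D/def2-SVP//B3LYP-D3(BJ)/def2-SVP the barrier, counted from the reactant at its lowest located minimum, falls by 1.1 kcal/mol; both barriers are in electronic energy in the gas phase.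

Four entries remain on this side of the board. The barrier, counted from the reactant at its lowest located minimum, moves by 0.2 kcal/mol on the way from the gas phase into a conductor-like polarizable continuum model of acetonitrile, at B3LYP-D3(BJ)/def2-SVP, in electronic energy: the two values count as about the same. Staying with that solvent under its other model, the barrier, counted from the reactant at its lowest located minimum, moves by 0.2 kcal/mol on the way from the gas phase into the SMD (solvation model based on density) continuum model of acetonitrile, at B3LYP-D3(BJ)/def2-SVP, in electronic energy: the two values count as about the same. Changing the solvent, the barrier, counted from the reactant at its lowest located minimum, moves by 0.1 kcal/mol on the way from the gas phase into a conductor-like polarizable continuum model of toluene, at B3LYP-D3(BJ)/def2-SVP, in electronic energy: the two values count as about the same. For the fourth treatment, the barrier, counted from the reactant at its lowest located minimum, moves by 0.1 kcal/mol on the way from the gas phase into the SMD (solvation model based on density) continuum model of toluene, at B3LYP-D3(BJ)/def2-SVP, in electronic energy: the two values count as about the same.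

That leaves the destination of the step, the ring on the right of the board. The closure has a -47.5 kcal/mol reaction energy at B3LYP-D3(BJ)/def2-SVP in the gas phase, in electronic energy, between the minima at the two ends of the path. It also has a -53.1 kcal/mol reaction energy at ωB97M-V/def2-TZVP//B3LYP-D3(BJ)/def2-SVP in the gas phase, in electronic energy, between the minima at the two ends of the path.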